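Bonds to make and break in `CC(=O)[N-:3]/[N+:1](C)=[N:2]/C.C[C:9](CC#N)=[CH2:7]>>CC(=O)[N:3]1[N:1](C)[N:2](C)[CH2:7][C@:9]1(C)CC#N`: N2-C7 and N3-C9 form, N2-N1 drops to a single bond, and C7-C9 drops to a single bond.

As drawn, from left to right, this step is a 1,3-dipolar cycloaddition of an azimine to an alkene.

The azimine `C/[N:2]=[N+:1](\C)[N-:3]C(C)=O` is an open chain of three nitrogens, N3, N1 and N2. N3 carries the acetyl group and the formal negative charge. N1, the middle atom, carries a methyl group and the formal positive charge. N2 carries a methyl group and is double-bonded to N1. The alkene `[CH2:7]=[C:9](C)CC#N` has a methylene end, C7, double-bonded to C9, and C9 carries a methyl group and a cyanomethyl group. The product `CC(=O)[N:3]1[N:1](C)[N:2](C)[CH2:7][C@:9]1(C)CC#N` is a neutral five-membered ring of N1, N2, C7, C9 and N3, with the acetyl group on N3 and a methyl group on each of N1 and N2. C9 in the product bears four different groups, N3, C7, methyl and cyanomethyl, and is drawn with one configuration.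

The structures are the gas-phase ones throughout, and a solvent model is laid on them in single-point calculations; barriers are told in electronic energy, at B3LYP-D3(BJ)/def2-SVP; the zero of every barrier is the separated molecules. This step's barrier stands at 4.0 kcal/mol in the gas phase and at 7.5 kcal/mol in a conductor-like polarizable continuum model of acetonitrile: the change of medium shifts the barrier by +3.5 kcal/mol. Looking at all 203 counted steps of this class, the median shift of the barrier is +4.1 kcal/mol; eight of ten lie between +1.7 kcal/mol and +6.3 kcal/mol; this step is one of the counted; it lies within that span. Turning to a further step of this class, add 4.1 kcal/mol to its barrier in the gas phase to estimate the one in the conductor-like model of acetonitrile, the margin being 2.4 kcal/mol, the farthest that the span runs from its median; what the margin covers is the shift's spread among the counted steps, not a model's error; more than half of the median shift is margin here (2.4 kcal/mol of 4.1 kcal/mol): the direction carries to a further step, the size much less so. Carried out on this step, the rule gives 4.0 kcal/mol plus 4.1 kcal/mol, that is 8.1 kcal/mol, and the calculation in the conductor-like model of acetonitrile has 7.5 kcal/mol, and that leaves 0.6 kcal/mol, inside the margin; with nothing added the gap would be 3.5 kcal/mol. B3LYP-D3(BJ)/def2-SVP puts this step's gas-phase barrier too low: on the same geometries ωB97M-V/def2-TZVP gives 11.4 kcal/mol.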